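How high is the barrier of `c1cc2c(c(c1)O[CH2:7][C@@H:3]([O:1][C:6](=[O:9])C)CNC(C)C)[C@H]1[C@]2(O)CCCCC1>>C[C:6]([OH:9])=[O:1].CC(NC/[CH:3]=[CH:7]\Oc1c2[C@@H]3CCCCC[C@@]3(c2ccc1)O)C`, and how long are O1-C3 and O9-H7 at its transition state?

The forecaster pictured the carbonyl oxygen O9 reaching across to take H7 from C7. It reasoned that the bond from C3 to O1 should break early. It reasoned that the transition state would have an ion-pair flavour, with a partly positive C3 and a developing carboxylate. To the forecaster, a secondary C3 should help compared with a primary ester. The forecaster reasoned that a purely electronic barrier should need an upward allowance. The aminomethyl group on C3 was thought to be mildly electron-withdrawing and to disfavour positive charge there slightly. The forecaster reasoned that the nitrogen lone pair or its hydrogen could offer weak stabilising contacts. The aryloxy oxygen on C7 should acidify H7 and should give a conjugated enol ether. The forecaster expected both to help the proton transfer and the forming double bond. The forecaster thought the inductive pull of that oxygen on C3 would offset part of the gain. In the forecaster's view these effects would nearly cancel. The forecaster expected O1-C3 to be heavily stretched at the transition state. It reasoned that H7 should sit somewhat closer to O9 than to C7, since the developing carboxylate would be strongly basic.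

As drawn, the step is a loss of acetic acid from an acetate. The geometries and energies were taken from a neural network potential named OrbMol v2. The potential was fitted to ωB97M-V with def2-TZVPD. Electronic energies were corrected by a small network trained on similar steps at the potential's target DFT level. Barriers count from the minimum on the reactant side, in gas-phase electronic energy.

The climb comes out as a barrier of 54.2 kcal/mol. The blind forecast of 48.0 kcal/mol for the barrier lies 6.2 kcal/mol under the calculated value. Across the whole step stands an 11.8 kcal/mol reaction energy, between the two end minima, with the products together as one complex. A single starting conformer stands behind the barrier.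

Now the bonds themselves. In the reactant, C3 bears the acetate oxygen O1 and the aminomethyl group, and C7 bears H7 and the aryloxy oxygen. Also in the reactant, C6 is doubly bonded to O9 and singly bonded to O1. In acetic acid, O1 holds the double bond to C6 and O9 carries the former H7. Two bonds break, O1-C3 and C7-H7, and one forms, O9-H7. C6-O9 turns into a single bond, while C6-O1 and C3-C7 each rise to a double bond.

For the picture at the saddle point, bond orders are Wiberg values, by GFN2-xTB. The calculation yields O1-C3 with a bond order of 0.26 at the saddle, C7-H7 with a bond order of 0.46 and O9-H7 with a bond order of 0.35. Beside them stand C6-O9 with a bond order of 1.40, C6-O1 with a bond order of 1.51 and C3-C7 with a bond order of 1.36.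

The lengths come next. For the hydrogen on C7, the optimised structures show C7-H7 at 1.09 Å at the path's reactant end and C7-H7 at 1.31 Å at the transition state. The acetate link at C3 shows O1-C3 at 1.44 Å at the path's start, set beside an O1-C3 distance of 2.07 Å at the saddle. The guess of 2.22 Å for O1-C3 is 0.15 Å longer than the calculated value. The new bond to H7 shows O9-H7 measuring 0.98 Å at the product end, set beside O9-H7 measuring 1.33 Å at the saddle point. The forecast of 1.27 Å for O9-H7 is 0.06 Å shorter than the calculated value. Zero-point energy is left out of the electronic energies, and a hydrogen moves in this step.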